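Which bonds have to be made and broken in `C[C:2](=[CH2:3])[C:5](F)=[CH2:9].C/[N:7]=[CH:1]/C1CC1>>C[C:2]1=[C:5](F)[CH2:9][N:7](C)[C@@H:1](C2CC2)[CH2:3]1`? Two bonds form, C3-C1 and C9-N7. C1-N7, C3-C2 and C5-C9 each drop to a single bond, and C2-C5 rises to a double bond. Read off the drawing, C2 carries a methyl group, C5 the fluorine, N7 a methyl group and C1 the cyclopropyl group. The product holds a six-membered ring of C2, C5, C9, N7, C1 and C3.

As drawn, from left to right, this step is a hetero-Diels-Alder reaction of a diene with a heterodienophile.

What has to be known before a barrier for this step means anything? To begin with, where the structures come from. The saddle point and the minima on both sides were optimised at B3LYP-D3(BJ)/def2-SVP in the gas phase, and every other level here is a single point on those geometries. In the calculation the saddle point is exo, with the reacting atoms in a ring of six atoms. Next, what a quoted energy refers to. The setting, unless another is named: electronic energy, B3LYP-D3(BJ)/def2-SVP, the gas phase, with a barrier measured from the separated molecules.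

The open questions are plain ones. How much of a barrier belongs to the level at which it is evaluated? Which change of level shifts the number, in which direction, and by how much?

Start with the shifts, before any barrier. The first level to ask about keeps the basis set of the geometry's level. In electronic energy in the gas phase, the change from B3LYP-D3(BJ)/def2-SVP to B3LYP/def2-SVP//B3LYP-D3(BJ)/def2-SVP raises the barrier, counted from the separated molecules, by 9.9 kcal/mol. What does a change of basis set bring? For the first of two such levels, in electronic energy in the gas phase, the change from B3LYP-D3(BJ)/def2-SVP to B3LYP-D3(BJ)/6-31G(d)//B3LYP-D3(BJ)/def2-SVP moves the barrier, counted from the separated molecules, by 0.9 kcal/mol: the two values count as about the same. For the second, in electronic energy in the gas phase, the change from B3LYP-D3(BJ)/def2-SVP to B3LYP-D3(BJ)/def2-TZVP//B3LYP-D3(BJ)/def2-SVP raises the barrier, counted from the separated molecules, by 4.8 kcal/mol. One level remains, and it brings another functional as well as another basis set. In electronic energy in the gas phase, the change from B3LYP-D3(BJ)/def2-SVP to PBE0-D3(BJ)/def2-TZVP//B3LYP-D3(BJ)/def2-SVP raises the barrier, counted from the separated molecules, by 1.7 kcal/mol.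

What, then, are the barriers themselves? Here they stand in that order, with the geometry's own level at the head. On the geometries optimised at B3LYP-D3(BJ)/def2-SVP, the saddle point's and those of the minima on both sides, the barrier in electronic energy above the separated molecules in the gas phase comes to 20.9 kcal/mol at B3LYP-D3(BJ)/def2-SVP, 30.8 kcal/mol at B3LYP/def2-SVP, 21.8 kcal/mol at B3LYP-D3(BJ)/6-31G(d), 25.7 kcal/mol at B3LYP-D3(BJ)/def2-TZVP and 22.6 kcal/mol at PBE0-D3(BJ)/def2-TZVP.

One thing is still unknown: the energy between the two sides of the drawn reaction. Take the levels in the order used above, once more with the geometry's own level at the head. The calculation opens with a -32.5 kcal/mol reaction energy at B3LYP-D3(BJ)/def2-SVP in the gas phase, in electronic energy, between the separate, relaxed molecules of the two sides. It continues with a -23.8 kcal/mol reaction energy at B3LYP/def2-SVP//B3LYP-D3(BJ)/def2-SVP in the gas phase, in electronic energy, between the separate, relaxed molecules of the two sides. Computed next is a -30.9 kcal/mol reaction energy at B3LYP-D3(BJ)/6-31G(d)//B3LYP-D3(BJ)/def2-SVP in the gas phase, in electronic energy, between the separate, relaxed molecules of the two sides. Then comes a -24.3 kcal/mol reaction energy at B3LYP-D3(BJ)/def2-TZVP//B3LYP-D3(BJ)/def2-SVP in the gas phase, in electronic energy, between the separate, relaxed molecules of the two sides. The series closes with a -35.5 kcal/mol reaction energy at PBE0-D3(BJ)/def2-TZVP//B3LYP-D3(BJ)/def2-SVP in the gas phase, in electronic energy, between the separate, relaxed molecules of the two sides.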